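`C[C:5]1(C)[CH2:6][N:7](c2cccc([N+](=O)[O-])c2)[C:2]1=O`

A: What does the aryl group on N7 do to the barrier when the ring of these molecules comes apart?

B: Draw one member before we talk about any barrier.

A: Here is the 3-nitrophenyl member as a whole reaction: `C[C:5]1(C)[CH2:6][N:7](c2cccc([N+](=O)[O-])c2)[C:2]1=O>>C[C:5](C)=[CH2:6].O=[N+]([O-])c1cccc([N:7]=[C:2]=O)c1`.

B: Take the reactant alone. What is in it?

A: The reactant `C[C:5]1(C)[CH2:6][N:7](c2cccc([N+](=O)[O-])c2)[C:2]1=O` holds a four-membered ring. Its ring atoms are C2, C5, C6 and N7. C2 carries the carbonyl oxygen, C5 carries two methyl groups, C6 is a methylene, and N7 carries the aryl group.

B: And which bonds go?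

A: Two bonds break: C5-C2 and C6-N7. C2 parts from C5 and stays bonded to N7, while C6 parts from N7 and stays bonded to C5. The ring opens into two molecules, the alkene `[CH2:6]=[C:5](C)C` and the isocyanate `O=[C:2]=[N:7]c1cccc([N+](=O)[O-])c1`. C5-C6 rises to a double bond, and N7-C2 rises to a double bond. Each of the five members breaks the same two bonds as drawn.

B: Then what differs from member to member?

A: The aryl group on N7, and N7 is itself one of the reacting atoms. I propose to sort the members by where the groups stand on that aryl ring. Three carry one group opposite the ring carbon bonded to N7: the 4-nitrophenyl member `C[C:5]1(C)[CH2:6][N:7](c2ccc([N+](=O)[O-])cc2)[C:2]1=O`, the 4-(trifluoromethyl)phenyl member `C[C:5]1(C)[CH2:6][N:7](c2ccc(C(F)(F)F)cc2)[C:2]1=O` and the 4-methoxyphenyl member `COc1ccc([N:7]2[CH2:6][C:5](C)(C)[C:2]2=O)cc1`. The 3-nitrophenyl member has its nitro group one ring position along from there. The pentafluorophenyl member `C[C:5]1(C)[CH2:6][N:7](c2c(F)c(F)c(F)c(F)c2F)[C:2]1=O` has fluorine on all five remaining ring carbons, and that includes the two beside the carbon bonded to N7.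

B: So the two nitro members differ by position alone, and the pentafluorophenyl member is the one with groups beside that carbon. How high is the barrier in each, and from where do you count it?

A: What follows is electronic energy at ωB97M-V/def2-TZVP on geometries from B3LYP-D3(BJ)/def2-SVP in the gas phase, with each barrier counted from the reactant at its lowest located minimum, wherever nothing else is named. The climb comes out, in rising order of the barrier in electronic energy above the reactant at its lowest located minimum at ωB97M-V/def2-TZVP//B3LYP-D3(BJ)/def2-SVP in the gas phase: the pentafluorophenyl member, 54.7 kcal/mol; the 4-methoxyphenyl member, 59.5 kcal/mol, and the 3-nitrophenyl member, 59.7 kcal/mol, and the 4-nitrophenyl member, 59.7 kcal/mol, and the 4-(trifluoromethyl)phenyl member, 60.0 kcal/mol, about the same. That leaves a range of 5.3 kcal/mol between the lowest and the highest value of the barrier in electronic energy above the reactant at its lowest located minimum at ωB97M-V/def2-TZVP//B3LYP-D3(BJ)/def2-SVP in the gas phase in the series.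

B: Let us go through the other quantities one at a time, and see what stands beside that order. What about the energy of the two sides of the reaction?

A: Across the five, in rising order of the reaction energy in electronic energy between the separate, relaxed molecules of the two sides at ωB97M-V/def2-TZVP//B3LYP-D3(BJ)/def2-SVP in the gas phase: the pentafluorophenyl member, 16.5 kcal/mol; the 4-methoxyphenyl member, 18.5 kcal/mol; the 4-(trifluoromethyl)phenyl member, 19.9 kcal/mol, and the 3-nitrophenyl member, 20.6 kcal/mol, and the 4-nitrophenyl member, 20.6 kcal/mol, about the same.

B: Now the transition state itself. How far apart are C5 and C2 there?

A: For the optimised saddle points, in rising order of the length of C5-C2 at the transition state: the 4-methoxyphenyl member, 1.72 Å; the pentafluorophenyl member, 1.79 Å; the 3-nitrophenyl member, 1.89 Å, and the 4-nitrophenyl member, 1.89 Å, and the 4-(trifluoromethyl)phenyl member, 1.90 Å, about the same.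

B: A distance is one measure. How far have the two breaking bonds come in terms of bond order?

A: Charges are IAO charges and bond orders are Wiberg bond orders in the IAO basis, at B3LYP-D3(BJ)/def2-SVP. On average the two breaking bonds stand at 65% of their change in bond order at the transition state of the 3-nitrophenyl member, and on average the two breaking bonds stand at 60% of their change in bond order at the transition state of the pentafluorophenyl member. On average the two breaking bonds stand at 65% of their change in bond order at the transition state of the 4-nitrophenyl member, and on average the two breaking bonds stand at 65% of their change in bond order at the transition state of the 4-(trifluoromethyl)phenyl member. On average the two breaking bonds stand at 54% of their change in bond order at the transition state of the 4-methoxyphenyl member.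

B: Where does that place each saddle point on the path from reactant to products?

A: The transition state of the 3-nitrophenyl member is late, and the transition state of the pentafluorophenyl member is central. The transition state of the 4-nitrophenyl member is late, and the transition state of the 4-(trifluoromethyl)phenyl member is late. The transition state of the 4-methoxyphenyl member is central.

B: An average can hide two bonds that move unevenly. How evenly do they change?

A: The calculation has it, in rising order of the synchronicity at the transition state: the 4-methoxyphenyl member, 0.58; the pentafluorophenyl member, 0.67; the 3-nitrophenyl member, 0.77, and the 4-nitrophenyl member, 0.77, and the 4-(trifluoromethyl)phenyl member, 0.78, about the same.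

B: Which of the two bonds is in front, then, C5-C2 or C6-N7?

A: C6-N7 is further along than C5-C2 at the transition state of the 3-nitrophenyl member, and C6-N7 is further along than C5-C2 at the transition state of the pentafluorophenyl member. In two of the members with a group opposite the carbon bonded to N7 that we have yet to name here, at the transition state of the 4-nitrophenyl member, C5-C2 is less advanced than C6-N7, and at the transition state of the 4-(trifluoromethyl)phenyl member, C5-C2 is less advanced than C6-N7. For the methoxy group, at the transition state of the 4-methoxyphenyl member, C6-N7 is further along than C5-C2.

B: Last, the charges on the ring atoms at the saddle point, member against member. What sits on the carbonyl carbon?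

A: On that atom, in rising order of the charge on C2 at the transition state: the 4-methoxyphenyl member, 0.41 e; the pentafluorophenyl member, 0.44 e, and the 3-nitrophenyl member, 0.46 e, and the 4-(trifluoromethyl)phenyl member, 0.46 e, and the 4-nitrophenyl member, 0.46 e, about the same.

B: And on the carbon that carries the two methyl groups?

A: For C5, in rising order of the charge on C5 at the transition state: the 3-nitrophenyl member, -0.02 e, and the 4-(trifluoromethyl)phenyl member, -0.02 e, and the 4-nitrophenyl member, -0.02 e, about the same; the pentafluorophenyl member, 0.01 e, and the 4-methoxyphenyl member, 0.02 e, about the same.

B: Set two members side by side at N7, the atom that bears the aryl group.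

A: The structures show N7 with a charge of -0.38 e at the transition state of the 4-methoxyphenyl member and N7 with a charge of -0.40 e at the transition state of the pentafluorophenyl member.

B: And at C6, the other partner of N7 in the breaking ring?

A: There the same two members show C6 with a charge of -0.13 e at the transition state of the 4-methoxyphenyl member and C6 with a charge of -0.10 e at the transition state of the pentafluorophenyl member.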